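What happens, bond by bond, when this acetoxy diene meets nitrosomethane?

Start with the groups that sit on and next to the reacting atoms, as drawn here: `CC(=O)O[C:3]([CH:5]=[CH2:9])=[CH2:8].C[N:2]=[O:4]>>CC(=O)O[C:3]1=[CH:5][CH2:9][O:4][N:2](C)[CH2:8]1`. As drawn, from left to right, this step is a hetero-Diels-Alder reaction of a diene with a heterodienophile.

The diene is `[CH2:9]=[CH:5][C:3](=[CH2:8])OC(C)=O`, a chain of four carbons in the sequence C8, C3, C5, C9, with one double bond between C8 and C3 and another between C5 and C9. C3 carries an acetoxy group through that group's oxygen atom and bears no hydrogen. C5, next to it, bears one hydrogen. C8 and C9 are the two methylene ends of the chain, each with two hydrogens and no other group. The heterodienophile is `C[N:2]=[O:4]`, nitrosomethane: N2 carries a methyl group and is doubly bonded to O4, which bears nothing further. The acetoxy group and the methyl group take part in none of the bond changes.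

Now the bonds. Two new bonds form, C8-N2 and C9-O4. The nitrogen thus bonds to the methylene end attached to the acetoxy-bearing C3, and the oxygen bonds to the methylene end attached to C5. In the same step, C3-C5 rises to a double bond. C8-C3 drops to a single bond, C5-C9 drops to a single bond, and N2-O4 drops to a single bond. The transition state is exo, and at the saddle point the reacting atoms form a ring of six atoms.

The product, `CC(=O)O[C:3]1=[CH:5][CH2:9][O:4][N:2](C)[CH2:8]1`, holds a new six-membered ring with nitrogen and oxygen side by side in it. N2 keeps its methyl group and now bears C8, and C3 keeps the acetoxy group on the ring's one double bond.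

Geometries from B3LYP-D3(BJ)/def2-SVP; on them electronic energies in the gas phase, barriers from the separated molecules. This step's barrier reads 11.1 kcal/mol at B3LYP-D3(BJ)/def2-SVP and 20.8 kcal/mol at ωB97M-V/def2-TZVP, a move by +9.7 kcal/mol. That move has a median of +5.2 kcal/mol in its class (638 steps computed alike) and runs from +1.3 kcal/mol to +9.4 kcal/mol in eight of ten: this step lies over the upper end of that span. The barrier at B3LYP-D3(BJ)/def2-SVP with the class's median added came within 4.2 kcal/mol of the barrier at ωB97M-V/def2-TZVP in eight of ten or more of these steps: allow for as much on a next step of the class. Tried on this step: 16.3 kcal/mol expected, 20.8 kcal/mol found at ωB97M-V/def2-TZVP: off by 4.5 kcal/mol, outside the allowance.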